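`C[C:9](c1ccccc1)=[CH2:2].FC(F)(F)[C:4](=[O:8])[O:6][OH:7]>>C[C@:9]1(c2ccccc2)[CH2:2][O:7]1.FC(F)(F)[C:4]([OH:8])=[O:6]`

`C[Si](C)(C)[C:9](C)=[CH2:2].FC(F)(F)[C:4](=[O:8])[O:6][OH:7]>>C[Si](C)(C)[C@:9]1(C)[CH2:2][O:7]1.FC(F)(F)[C:4]([OH:8])=[O:6]`

One class holds both reactions shown: taken from left to right as drawn, either one is an epoxidation of an alkene by a peracid (the Prilezhaev reaction).

The phenyl member and the trimethylsilyl member share one reagent and one kind of alkene end. On each left-hand side stand the peracid, trifluoroperacetic acid, with O7 bonded to O6 and to H7, and an alkene whose methylene carbon C2 is double-bonded to C9, which also carries a methyl group. On each right-hand side stand an epoxide and trifluoroacetic acid. The epoxide holds a three-membered ring of two carbons and one oxygen.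

Both right-hand sides have three bonds that the left-hand sides lack: C2-O7, C9-O7 and H7-O8. Two bonds are gone: O7-H7 and O7-O6. C2-C9 drops to a single bond, C4-O8 drops to a single bond, and O6-C4 rises to a double bond. On the right-hand side O7 is the ring oxygen of the epoxide, and the acid carries the former H7 on O8.

The one group that is changed is the group on C9. The phenyl member has a phenyl ring there, bonded through one of its carbons; the trimethylsilyl member has a trimethylsilyl group there, bonded through silicon. On the left-hand side this group sits directly on C9, an end of the alkene double bond. On the right-hand side it sits directly on C9 again, a ring carbon of the epoxide, and C9 is an atom whose bonds change.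

The level B3LYP-D3(BJ)/def2-SVP and electronic energy are common to the four reaction energies; the four numbers rest on the structures optimised in the gas phase; lower means more negative or less positive, and a lower member is named only where the two differ by more than 1.0 kcal/mol; a reaction energy is, for both members, the difference between the separate, relaxed molecules of the two sides, left-hand side subtracted from right-hand side.

The phenyl member's reaction energy in the gas phase amounts to -52.0 kcal/mol, the trimethylsilyl member's to -50.7 kcal/mol; the two differ by 1.3 kcal/mol, with the phenyl member the lower.

In a conductor-like polarizable continuum model of acetonitrile the phenyl member shows a reaction energy of -55.3 kcal/mol, the trimethylsilyl member one of -54.5 kcal/mol; neither is named as the lower, since 0.8 kcal/mol is too close to call.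

Subtracting the phenyl member's reaction energy from the trimethylsilyl member's gives the energy of a formal exchange: the trimethylsilyl member's reaction forwards, the phenyl member's backwards.

Putting the conductor-like model of acetonitrile in place of the gas phase shifts the phenyl member's reaction energy by -3.3 kcal/mol and the trimethylsilyl member's by -3.8 kcal/mol; the difference was +1.3 kcal/mol and becomes +0.8 kcal/mol: a change of 0.5 kcal/mol.

In this class, where 570 pairs of 412 reactions are counted, signs aside, the median is 2.7 kcal/mol for a reaction energy's shift and 0.3 kcal/mol for a difference's change, and 0.8 kcal/mol bounds the change in eight pairs out of ten; a lower member is named in the gas phase in 314 pairs; in the conductor-like model of acetonitrile that member stays lower in 288, gives way in none, and the call is too close in 26; this pair is part of that count.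

Given a further pair from this class, the difference in the gas phase is kept as the estimate in the conductor-like model of acetonitrile, with 0.8 kcal/mol either way covering eight cases out of ten; the lower member stays the lower in 288 of 314 pairs that can be ranked; the 0.3 kcal/mol of a difference compares with 2.7 kcal/mol for a reaction energy on its own: at least double; whether the continuum model is right in itself, these counts do not say.

In this pair the difference changes by 0.5 kcal/mol, within the rule's 0.8 kcal/mol; the phenyl member lies lower in the gas phase, while in the conductor-like model of acetonitrile no lower member can be named.

How often such an estimate holds was counted on some computed cases of the class; for further cases it may hold less often.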